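I have this step, `COC(=O)[C:5]1=[C:4](Oc2ccccc2)[CH2:7][C:2](=O)[O:1][CH2:3]1>>COC(=O)[C:5]([C:4](Oc1ccccc1)=[CH2:7])=[CH2:3].O=[C:2]=[O:1]`, and I can't see how to read it: how does the ring come apart, and in what order do its bonds go?

A good place to begin is the drawing, so let us read it slowly. The reactant is a six-membered ring with one oxygen in it, O1. Going round from O1, you meet C2, a carbonyl carbon that carries a second oxygen outside the ring; then C7, a methylene; then C4, which bears the phenoxy group; then C5, which bears the methyl ester group; then C3, a second methylene, which closes back onto O1. C4 and C5 are joined by the ring's one carbon-carbon double bond. So each methylene carbon stands next to one end of that double bond, and each is also tied to one of the two atoms of the link O1-C2.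

Now compare the two sides of the arrow. C2 and O1 leave in carbon dioxide, so C7-C2 breaks and C3-O1 breaks. Those are the only two bonds lost. Left behind is an open chain with two methylene ends, and the phenoxy and ester groups stay on their carbons: C7-C4 rises to a double bond, C5-C3 rises to a double bond, and C4-C5 drops to a single bond. In the departing fragment, O1-C2 rises to a double bond.

The step drawn here, read from left to right, is a retro-hetero-Diels-Alder loss of carbon dioxide from a 3,6-dihydro-2-pyranone to a diene.

That leaves some things open. Where along the path does the transition state lie? How high is the climb? And do C7-C2 and C3-O1 change together, or one after the other?

Two conventions come before we follow the atoms. Unless something else is named, an energy here is an electronic energy at B3LYP-D3(BJ)/def2-SVP in the gas phase, and a barrier is counted from the minimum at the reactant end of the path. By bond order is meant the Wiberg bond order in the IAO basis, by charge the IAO charge.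

Now the path. The two links to keep your eye on are C7-C2, between a methylene and the carbonyl carbon, and C3-O1, between the other methylene and the ring oxygen. Take a point on the way up to the saddle. In the calculation, 26% into the stretch of the path in which the bonds change, the electronic energy at B3LYP-D3(BJ)/def2-SVP in the gas phase stands at 28.4 kcal/mol above the minimum at the reactant end of the path; C7-C2 is 1.59 Å long (bond order 0.86), C3-O1 is 1.91 Å long (0.63).

Next, look for the top of the climb. Where is it? The transition state lies at 52% of the stretch of the path in which the bonds change, and judged by how far the bond changes have come, the transition state is central.

How high is it? The calculation puts the climb at a barrier in electronic energy above the minimum at the reactant end of the path at B3LYP-D3(BJ)/def2-SVP in the gas phase that comes to 37.0 kcal/mol. Beside it stands a barrier in electronic energy above the minimum at the reactant end of the path at ωB97M-V/def2-TZVP//B3LYP-D3(BJ)/def2-SVP in the gas phase that comes to 41.3 kcal/mol.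

Now back to the two breaking links: do they change together, or one after the other? Along the path the bonds change in one stage. As for the sequence, along the path C3-O1 changes before C7-C2. Put in places on the path, C3-O1 reaches half of its change at 38% of the stretch of the path in which the bonds change, and C7-C2 reaches half of its change at 61% of that stretch.

Take one more look at the same two links, on the other side of the saddle. There, 97% into the stretch of the path in which the bonds change, the electronic energy at B3LYP-D3(BJ)/def2-SVP in the gas phase stands at 18.8 kcal/mol above the minimum at the reactant end of the path; C7-C2 is 2.36 Å long (bond order 0.10), C3-O1 is 2.51 Å long (0.02). The point at 97% of that stretch is not the path's end: its energy stands 18.3 kcal/mol above the minimum at the product end of the path. The calculation gives a reaction energy of 0.5 kcal/mol in electronic energy between the minima at the two ends of the path at B3LYP-D3(BJ)/def2-SVP in the gas phase.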